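`CC(C)[C:3]#[N+:1][O-:7].C[C:9]#[C:8]Br>>CC(C)[c:3]1[n:1][o:7][c:8](Br)[c:9]1C`

`CC(C)[C:3]#[N+:1][O-:7].CO[C:8]#[C:9]C>>CO[c:8]1[o:7][n:1][c:3](C(C)C)[c:9]1C`

Taken from left to right as drawn, each of the two reactions is a 1,3-dipolar cycloaddition of a nitrile oxide to an alkyne.

The single change between the bromo member and the methoxy member is the group on C8: a bromine atom in the one, a methoxy group, bonded there through its oxygen, in the other. On the left-hand side of each member stand two separate molecules. One is the nitrile oxide, the same in both, with an isopropyl group on C3, a triple bond C3-N1, and O7 on N1; N1 carries a formal positive charge and O7 a formal negative charge. The other is the alkyne, with a triple bond C9-C8, a methyl group on C9 and the varied group on C8. On the right-hand side of each member stands one molecule, an isoxazole: a ring of five atoms, O7, N1, C3, C9 and C8, with neither formal charge left. That ring has two bonds that the left-hand side lacks, C3-C9 and O7-C8, and no bond of the left-hand side is gone. C3-N1 and C9-C8 each drop to a double bond. The varied group stands on C8 on both sides, directly on an atom whose bonds change: on the left-hand side at the end of the alkyne, on the right-hand side on the ring carbon between O7 and C9.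

A reaction energy is, for both members, the difference between the separate, relaxed molecules of the two sides, left-hand side subtracted from right-hand side; at neither level is a structure relaxed again: reactants and products stand as optimised at B3LYP-D3(BJ)/def2-SVP; which member has the lower, that is the more negative, reaction energy is said only for differences above 1.0 kcal/mol; neither the kind of energy nor the medium changes: each number is an electronic reaction energy in the gas phase. The reaction energies at M06-2X/def2-TZVP are -79.2 kcal/mol (the bromo member) and -86.9 kcal/mol (the methoxy member); the two differ by 7.7 kcal/mol, with the methoxy member the lower. The bromo member has a reaction energy of -85.0 kcal/mol at ωB97M-V/def2-TZVP, the methoxy member one of -92.9 kcal/mol; the two differ by 7.9 kcal/mol, with the methoxy member the lower. The difference, the methoxy member's reaction energy less the bromo member's, is what a formal exchange would cost or give: the methoxy member's reaction forwards together with the bromo member's backwards. The shifts from M06-2X/def2-TZVP to ωB97M-V/def2-TZVP are -5.8 kcal/mol (the bromo member) and -6.0 kcal/mol (the methoxy member); with its sign, the difference is -7.7 kcal/mol before and -7.9 kcal/mol after the change, 0.2 kcal/mol apart. Within the class (245 counted pairs from 172 reactions), one reaction energy shifts by 4.9 kcal/mol and a pair's difference by 0.2 kcal/mol (median sizes); in eight pairs out of ten the difference changes by 0.6 kcal/mol at most; for the 154 pairs that can be ranked at M06-2X/def2-TZVP, the ranking at ωB97M-V/def2-TZVP is the same in 141, reversed in none and too close to call in 13; this pair is one of the pairs counted for the class. In the case of one more pair from this class, take the difference as it stands at M06-2X/def2-TZVP and use that value at ωB97M-V/def2-TZVP: eight pairs out of ten stay within 0.6 kcal/mol; the ranking is kept in 141 of 154 ranked pairs; one reaction energy alone shifts by 4.9 kcal/mol in the median, at least double the 0.2 kcal/mol of a difference; the accuracy of either level is not what these counts test. In this pair the difference changes by 0.2 kcal/mol, within the rule's 0.6 kcal/mol; the methoxy member stays the lower member, at M06-2X/def2-TZVP and at ωB97M-V/def2-TZVP.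

How often such an estimate holds was counted on some computed cases of the class; for further cases it may hold less often.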